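How high is the barrier for this step? Let me start from the drawing: `[Au+:3]<-1(<-[C:4](#[C:1]1C)c1c([NH2:2])ccc(c1)C(=O)N/N=C/c1ccc([N+]([O-])=O)s1)<-[C:5]1N(C(=C(N1C)C)C)C>>[Au:3]([C:4]1=[C:1]([NH2+:2]c2ccc(cc12)C(N/N=C/c1sc(cc1)[N+]([O-])=O)=O)C)<-[C:5]1N(C(=C(N1C)C)C)C`

Both geometries and energies were taken from the neural network potential OrbMol v2. Now to read the start. Au3 holds the alkyne C4-C1 side-on, through both of its carbons, and it also holds C5. The ligands of Au3 at the start include a tetramethyl imidazolylidene carbene. C1 carries a methyl group and C4 carries a benzene ring. The ring carbon next to the one bearing C4 holds the amino group with N2, and opposite that amino group the ring carries an acyl hydrazone that ends in a nitrothiophene. The complex is a singly charged cation, taken without a counterion. In the end form, C4, C1, N2 and two benzene carbons make up a new ring, with Au3 on C4. As drawn, C1-N2 forms, and Au3-C1 breaks. What happens here is the closure of a five-membered ring by a neighbouring heteroatom on a gold-bound alkyne.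

The drawing leaves some things open. How far apart are N2 and C1 in the transition state? Has Au3 already let go of C1 there? What happens to the hold on C4, to the alkyne unit and to the angles around it? Does the step end above or below its start?

Take the ring bond first. C1-N2 moves from 2.29 Å at the transition state to 1.52 Å after the step. Next comes the gold side. Au3-C1 is 2.74 Å at the saddle point, against 2.26 Å before the step and 3.06 Å after the step. Au3-C4 goes from 2.23 Å through 2.09 Å at the saddle point to 2.05 Å. Then the alkyne unit. At the saddle point C4-C1 measures 1.26 Å; it is 1.23 Å before the step and 1.33 Å after the step. At the transition state the angle Au3-C4-C1 comes to 107°; it is 75° before the step and 128° after the step. The angle C5-Au3-C4 is 175° at the saddle and 178° after the step.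

OrbMol v2 approximates ωB97M-V/def2-TZVPD, and a small network trained at this level on like steps corrected its electronic energies. Now for the energies. Gas-phase electronic energy is meant, measured from the starting form. The path passes over a saddle point 16.0 kcal/mol above the start. A single initial conformer lies behind the barrier. The step ends 3.4 kcal/mol below its start. The end form then faces a barrier of 19.4 kcal/mol for the way back. The electronic energies hold no zero-point energy. This is a single step of the cycle, from a complex taken as already formed.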